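`[Pd+:4](<-[OH:2][B-:3]1([c:1]2ccc(cc2)F)OCCO1)([c:6]1c(n(nc1C)C)C(NC(c1ccccc1)c1ccccc1)=O)<-[P:5](C)(C(C)(C)C)C(C)(C)C>>[Pd:4](<-[OH:2][B:3]1OCCO1)(<-[P:5](C(C)(C)C)(C)C(C)(C)C)([c:1]1ccc(cc1)F)[c:6]1c(C(=O)NC(c2ccccc2)c2ccccc2)n(nc1C)C`

From the fluorine at the para position of the aryl ring, the walk reaches the ipso carbon C1, which is bonded to B3 in the start. B3 also holds both oxygens of a five-membered glycol ester ring and the hydroxyl oxygen O2, and O2 gives its electrons to Pd4. What happens here is the transmetalation of an aryl boronate to palladium. Pd4 also holds C6 of a pyrazole ring, which carries methyl groups on a nitrogen and a carbon and, beside C6, an amide with a diphenylmethyl group. The origin of the energies and structures is a neural network potential named OrbMol v2. Pd4 carries di-tert-butylmethylphosphine through P5. C1 already touches Pd4 at the start, though the drawing shows no bond between the two. Only this step of the coupling was computed, starting from the bound boronate.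

The forecaster read the start as a cationic palladium centre whose fluoroaryl carbon C1 already leaned into the site opposite P5, with the tetrahedral boronate pre-organised and little heavy-atom motion needed. It judged that the electron-rich phosphine and the strong donor C6 made Pd4 less electrophilic, yet the positive charge and the electron-rich boronate carbon made up for this, while the para-fluorine mattered only mildly. The small glycol ester ring, with good oxygen donation into boron, seemed to stabilise the departing trigonal boron and to help C1-B3 cleavage. Against this it weighed the bulky phosphine opposite the incoming aryl and the bulky amide near C6, and it settled on a moderate barrier rather than a free slide. The saddle point was pictured as a three-centre arrangement, with the bond between Pd4 and C1 still longer than its final value and C1-B3 clearly stretched. The forecaster then called the step clearly downhill in the gas phase, for charge separation collapsed into a neutral diaryl palladium with a strong metal-carbon bond and boron regained its planar, oxygen-stabilised form, though the oxygen donor to palladium weakened.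

The potential mimics ωB97M-V in def2-TZVPD. The bond Pd4-C1 is completed, and C1-B3 is lost. The measure is gas-phase electronic energy, from the starting form, unless said otherwise. The path climbs an 11.3 kcal/mol barrier in electronic energy and carries a free energy barrier of 10.8 kcal/mol at 298 K (low modes treated after Grimme). The path started from a single starting conformer. On the barrier in electronic energy the forecaster gave 11.0 kcal/mol, which is 0.3 kcal/mol too low. Counted from the start, the final form is 1.8 kcal/mol lower in electronic energy, and the free energy of the step at 298 K comes to -2.3 kcal/mol. On end minus start in electronic energy the forecaster said -14.0 kcal/mol, which is 12.2 kcal/mol too low. In the form it leaves Pd4-C1 is 2.36 Å, at the transition state 2.15 Å, in the form it reaches 2.04 Å; the guess for the forming bond at the saddle point, 2.22 Å, proved 0.07 Å too long. C1-B3 is 1.64 Å in the form it leaves and 1.98 Å at the transition state; for the breaking bond at the transition state the guess came to 1.90 Å, 0.08 Å too short. In the form it leaves the total of the angles between the oxygens at B3 is 324°, at the transition state 341°, in the form it reaches 360°. The angle Pd4-C1-B3 is 86° in the form it leaves and 76° in the transition structure. At the saddle point the four atoms on Pd4 pair off, C1 across from P5 and O2 across from C6; the angle P5-Pd4-C1 moves from 175° in the transition state to 176° in the form it reaches. At the saddle point Pd4-C6 measures 1.99 Å; it is 1.98 Å in the form it leaves and 1.98 Å in the form it reaches.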